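Seen blind, this step offers the two structures, the list of bonds that change, the level of theory and the medium, and nothing computed: no energy, no length, no bond order. The reaction as drawn is `C[C:9](=O)[C@:7]1(C)[CH:6]=[CH:1][C:3](c2ccco2)=[CH:4]1>>C[C:9](=O)[C@H:6]1[C:7](C)=[CH:4][C:3](c2ccco2)=[CH:1]1`. On the left stands a five-membered carbocycle whose saturated corner is C7. That carbon has no hydrogen and carries a methyl group and an acetyl group, whose carbonyl carbon is C9. The ring bonds C6-C1 and C3-C4 are drawn double, and C3 carries a furan ring. On the right the saturated corner has moved to the neighbouring carbon C6, which keeps its hydrogen and now carries the acetyl group, while C7 keeps its methyl group and has become an alkene carbon. C9-C7 breaks and C9-C6 forms in the same step. C6-C1 drops to a single bond, and so does C3-C4. C7-C4 rises to a double bond, and so does C1-C3. No bond to hydrogen is made or broken, and the furan ring stays on C3.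

As drawn, from left to right, this step is a [1,5]-sigmatropic shift of an acyl group around a cyclopentadiene ring.

The forecaster reasoned that C9 could bridge C7 and C6 through its empty pi-type orbital, while the carbonyl oxygen lone pair and pi system would stabilise that three-centre arrangement. The forecaster judged that a quaternary C7 bearing both methyl and acetyl would destabilise the reactant. The forecaster expected the product to lie clearly below the reactant, since it would trade that centre for a tertiary carbon with a hydrogen, a more substituted double bond and a diene still conjugated with the furan ring. The forecaster concluded that the transition state should be early and should resemble the reactant more than the product. The forecaster pictured C9 bridging the two ring carbons, with C9-C7 stretched but still comparatively short and C9-C6 a little longer. The forecaster argued that the easy bridging and the relief at C7 should both ease the barrier.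

The geometry of the path comes next, beginning with the bond that has to break. The calculation starts the acetyl group on the ring with C9-C7 at 1.56 Å at the reactant end of the path. The saddle point has C9-C7 at 1.94 Å at the transition state. The forecast of 2.05 Å for C9-C7 was 0.11 Å too long, which counts as a hit. On the side of the new bond, the optimised structure shows C9-C6 at 1.94 Å; the forecast of 2.22 Å for C9-C6 was 0.28 Å too long. The path ends with C9-C6 at 1.54 Å at the product end of the path.

What do the electrons do at this geometry? Here the bond orders are of Wiberg's kind, in the IAO basis and the charges are IAO charges, at B3LYP-D3(BJ)/def2-SVP. The two bonds to the migrating carbon carry a bond order of 0.41 for C9-C6 at the transition state and a bond order of 0.40 for C9-C7. What does the ring do meanwhile? The saddle point has a bond order of 1.32 for C7-C4 and a bond order of 1.35 for C1-C3. The two ring bonds drawn double on the left stand at a bond order of 1.37 for C6-C1 and a bond order of 1.37 for C3-C4. The migrating carbon has a charge of 0.39 e on C9 at the reactant end of the path and a charge of 0.39 e on C9 at the transition state. Its old partner has a charge of -0.01 e on C7 at the reactant end of the path and a charge of 0.01 e on C7 at the transition state. Its new partner has a charge of -0.14 e on C6 at the reactant end of the path and a charge of -0.15 e on C6 at the transition state.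

How far has the bond change gone at the saddle point? C9-C6 has covered 42% of the way to its product bond order, and C9-C7 has covered 56% of the way to its product bond order. The two forming and breaking bonds have made 49% of their change in bond order on average, and the calculation adds a synchronicity of 0.86 at the transition state. The blind forecast that the transition state would be early does not hold: this is a central transition state. Along the path the bonds change in one stage.

That leaves the energy of the shift. For all that comes now, barriers are counted from the minimum at the reactant end of the path; unless something else is named they are given in free energy (low modes after Grimme, 1 M), in the gas phase, at ωB97M-V/def2-TZVP//B3LYP-D3(BJ)/def2-SVP. Between the two ends the calculation places a reaction energy in free energy (low modes after Grimme, 1 M) between the minima at the two ends of the path at ωB97M-V/def2-TZVP//B3LYP-D3(BJ)/def2-SVP in the gas phase that comes to -2.2 kcal/mol. How much does a surrounding medium matter for the climb? Going from the gas phase to the SMD (solvation model based on density) continuum model of toluene at B3LYP-D3(BJ)/def2-SVP, in electronic energy, moves the barrier, counted from the reactant at its lowest located minimum, by 0.3 kcal/mol, which counts as about the same. Going from the gas phase to the SMD (solvation model based on density) continuum model of acetonitrile at B3LYP-D3(BJ)/def2-SVP, in electronic energy, moves the barrier, counted from the reactant at its lowest located minimum, by 0.7 kcal/mol, which counts as about the same. And how high is the climb itself? With the saddle point and the minima on both sides kept as optimised at B3LYP-D3(BJ)/def2-SVP, the barrier in free energy (low modes after Grimme, 1 M) above the minimum at the reactant end of the path in the gas phase comes to 18.9 kcal/mol at B3LYP-D3(BJ)/def2-SVP, 18.9 kcal/mol at B3LYP-D3(BJ)/6-31G(d), 19.2 kcal/mol at B3LYP-D3(BJ)/def2-TZVP, 21.5 kcal/mol at ωB97X-D/6-311+G(d,p) and 21.7 kcal/mol at ωB97M-V/def2-TZVP. The blind forecast of 21.0 kcal/mol for the barrier in free energy (low modes after Grimme, 1 M) above the minimum at the reactant end of the path at ωB97M-V/def2-TZVP//B3LYP-D3(BJ)/def2-SVP in the gas phase was 0.7 kcal/mol too low, which counts as a hit.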